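`N#CC[N:2]=[N+:5]=[N-:3].CO/[CH:6]=[CH:1]/C`

Both reactions start from the same azide, `N#CC[N:2]=[N+:5]=[N-:3]`, and both add it across a carbon-carbon double bond whose C1 carries a methyl group. In both, N2, the nitrogen that bears the cyanomethyl group, meets C1, and the terminal nitrogen N3 meets C6. N2-C1 and N3-C6 form, and a ring of five atoms closes.

What differs is the group on C6: methoxy in `C/[CH:1]=[CH:6]/OC`, methyl in `C/[CH:1]=[CH:6]/C`. C6 gains a bond in the step, so the change sits directly on a reacting atom. What does this change do to the barrier, and what differs at the transition state?

Energies come next, and a convention with them: unless something else is named, an energy here is an electronic energy at ωB97M-V/def2-TZVP on geometries from B3LYP-D3(BJ)/def2-SVP in the gas phase, and a barrier is counted from the separated molecules. In the calculation, from the methyl member to the methoxy member the barrier in electronic energy above the separated molecules at ωB97M-V/def2-TZVP//B3LYP-D3(BJ)/def2-SVP in the gas phase goes up by 2.8 kcal/mol, from 19.0 kcal/mol to 21.8 kcal/mol.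

Now the transition states. By bond order is meant the Wiberg bond order in the IAO basis, by charge the IAO charge, at B3LYP-D3(BJ)/def2-SVP. The varied group stands on C6. The bond to ask about next is N3-C6. How long is it in each member? N3-C6 at the transition state of the methyl member, 2.13 Å, is shorter than that bond at the transition state of the methoxy member, 2.19 Å.

What of the other new bond, at the neighbouring carbon? N2-C1 at the transition state of the methyl member, 2.22 Å, is longer than that bond at the transition state of the methoxy member, 2.17 Å.

How do the two new bonds stand within each member? N3-C6 at the transition state of the methyl member, 2.13 Å, is shorter than N2-C1, 2.22 Å, while N2-C1 at the transition state of the methoxy member, 2.17 Å, and N3-C6, 2.19 Å, are about the same.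

Where on the path do these structures lie? The transition state is early in both members.

Where does the step end? For the finished ring, the reaction energy in electronic energy between the separate, relaxed molecules of the two sides at ωB97M-V/def2-TZVP//B3LYP-D3(BJ)/def2-SVP in the gas phase for the methyl member, -35.9 kcal/mol, is lower than that for the methoxy member, -34.1 kcal/mol.

What charge sits on the carbon that bears the varied group? The charge on C6 at the transition state of the methyl member, -0.13 e, is more negative than that at the transition state of the methoxy member, 0.06 e. Its neighbour comes next: the charge on C1 at the transition state of the methoxy member, -0.10 e, is more negative than that at the transition state of the methyl member, -0.07 e.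

Then the two nitrogens that meet these carbons. The charge on N2 at the transition state of the methyl member, -0.24 e, and that at the transition state of the methoxy member, -0.22 e, are about the same. At the other end of the azide, the charge on N3 at the transition state of the methoxy member, -0.19 e, is more negative than that at the transition state of the methyl member, -0.15 e.

Does the charge on N3 go along with the barrier here?

In this pair the lower barrier in electronic energy above the separated molecules at ωB97M-V/def2-TZVP//B3LYP-D3(BJ)/def2-SVP in the gas phase goes with the less negative charge on N3 at the transition state.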